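How high is the barrier of this step? I turn to the drawing: `[CuH:3]<-1<-2(<-[CH2:4]=[CH:1]1[C@@H]1OC(c3ccc(Br)cc3)=N[C@H]1SC(C)=O)<-[P](C)(CC[P]2(C)C)C>>[Cu:3]<-1(<-[P](CC[P]1(C)C)(C)C)[CH2:4][CH2:1][C@@H]1OC(c2ccc(Br)cc2)=N[C@H]1SC(C)=O`

An arrow in the drawing shows a ligand atom that lends electrons to the metal, and arrows from neighbouring carbons stand together for one side-on hold. I start at the metal. Cu3 holds H3 and, side-on, the alkene C1-C4. The ligands on Cu3 at the start include bis(dimethylphosphino)ethane. Both phosphorus atoms of that ligand stay on Cu3 in the end drawing, and each carries two methyl groups. With the metal and the bridge between them, they make a five-membered ring.

Now I look at the alkene. C4 is its end carbon, with two hydrogens. C1 carries a five-membered ring of oxygen, nitrogen and three carbons. That ring holds a carbon-nitrogen double bond, and the carbon of that bond carries a bromophenyl group. Another ring carbon carries a sulfur atom with an acetyl group. The two stereocentres of the ring are drawn alike at both ends of the step.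

Which atoms move? By the drawing, C1-H3 forms, and Cu3-H3 and Cu3-C1 break. The change drawn is an insertion of an alkene into a copper-hydrogen bond that leaves copper on the end carbon. In the end drawing, the side-on hold is gone and C1-C4 is a single bond.

Which way does the addition run? The direction of addition was fixed by the drawing and not chosen by the calculation, and the direction that puts Cu3 on C1 is not covered here. Does the hydride take another group first? Whether the hydride would take another group of the molecule first was not examined. Which spin state do I have at the three points? All three points were computed with paired spins, as a singlet.

I need numbers now. Behind both geometries and energies stands the neural network potential OrbMol v2; the potential was trained to reproduce ωB97M-V/def2-TZVPD, and geometries and energies carry a correction from a small network, which learned at that level from related steps but from none that leave copper on the end carbon. I take the shape next, beginning with the hydrogen on the metal. In the reactant form Cu3-H3 is 1.59 Å, at the transition state 1.61 Å. C1-H3 reads 1.65 Å in the transition state. Cu3-C1 passes from 2.12 Å in the reactant form to 2.08 Å at the transition state. C1-C4 is 1.37 Å in the reactant form and 1.43 Å at the saddle point. Bond lengths at the end are not given, as too few were checked.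

Now I turn to the energies. Counting starts at the first minimum, in gas-phase electronic energy. For this step I get a 10.2 kcal/mol barrier. One initial conformer stands behind the barrier. The end lies 17.6 kcal/mol below the start. The product form carries a return barrier of 27.8 kcal/mol. I keep one last point in mind. Zero-point energy is missing from the electronic energies, while a hydrogen moves in this step.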